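Notes to self on the step `C[CH:9]([C:5](N)=O)[NH:3][N:8]=[O:4]>>C[CH-:9]/[NH+:3]=[N:8]\[O:4][C:5](N)=O`. Start with what the drawing shows. In `C[CH:9]([C:5](N)=O)[NH:3][N:8]=[O:4]` the carbon C9 carries a methyl group, a hydrogen, the primary amide carbon C5 and the nitrogen N3. N3 has one hydrogen and is bonded to N8, and N8 is double-bonded to the terminal oxygen O4. So C5 and O4 sit at the two ends of a chain running C5, C9, N3, N8, O4.

The product `C[CH-:9]/[NH+:3]=[N:8]\[O:4][C:5](N)=O` has the amide carbon on oxygen. C5-O4 forms and C9-C5 breaks, so the whole amide group moves from C9 to O4. As drawn, C9 is left with a formal negative charge and N3 takes a formal positive one, N3 and N8 are now drawn with a double bond, and N8-O4 drops to a single bond. At the saddle point the reacting atoms form a ring of five atoms.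

Questions to keep open. How high is the climb for this shift? Where does the product minimum lie against the reactant minimum? How much does each number move when the level is changed on the same optimised structures?

Convention for the energies: what follows is electronic energy at B3LYP-D3(BJ)/def2-SVP in the gas phase wherever nothing else is named, with each barrier counted from the minimum at the reactant end of the path. For the geometry's own level the saddle point stands at a barrier of 56.1 kcal/mol in electronic energy above the minimum at the reactant end of the path at B3LYP-D3(BJ)/def2-SVP in the gas phase. The product end comes out with a 29.2 kcal/mol reaction energy in electronic energy between the minima at the two ends of the path at B3LYP-D3(BJ)/def2-SVP in the gas phase.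

Next, the same level with the dispersion term left off. The single points yield a barrier of 55.9 kcal/mol in electronic energy above the minimum at the reactant end of the path at B3LYP/def2-SVP//B3LYP-D3(BJ)/def2-SVP in the gas phase. Alongside it stands a 27.4 kcal/mol reaction energy in electronic energy between the minima at the two ends of the path at B3LYP/def2-SVP//B3LYP-D3(BJ)/def2-SVP in the gas phase. On the dispersion term itself: at B3LYP-D3(BJ)/def2-SVP, in electronic energy, the D3(BJ) dispersion term moves the barrier, counted from the minimum at the reactant end of the path, by 0.2 kcal/mol, which counts as about the same.

Then the remaining level. Here the calculation finds a barrier of 58.1 kcal/mol in electronic energy above the minimum at the reactant end of the path at M06-2X/def2-TZVP//B3LYP-D3(BJ)/def2-SVP in the gas phase. For the two ends it has a 27.6 kcal/mol reaction energy in electronic energy between the minima at the two ends of the path at M06-2X/def2-TZVP//B3LYP-D3(BJ)/def2-SVP in the gas phase. As for the shift, set against B3LYP-D3(BJ)/def2-SVP, M06-2X/def2-TZVP//B3LYP-D3(BJ)/def2-SVP raises the barrier, counted from the minimum at the reactant end of the path, by 2.1 kcal/mol, both in electronic energy in the gas phase.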